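Look with me at the reaction as drawn, and keep your eye on the groups at its reacting atoms: `O=c1o[c:5](-c2ccccc2)[cH:1][cH:9][cH:2]1.OC[C:4]#[CH:8]>>O=C1O[C@:5]2(c3ccccc3)[CH:1]=[CH:9][C@H:2]1[CH:8]=[C:4]2CO`. As drawn, from left to right, this step is a Diels-Alder reaction of a 2-pyrone with an alkyne.

What is on the left? You have a six-membered ring, the pyrone, with one ring oxygen and a carbonyl carbon bonded to that oxygen, and you have an alkyne. What sits on C5? A phenyl group and the ring oxygen, and C5 carries no hydrogen. And C2, at the other end of the ring's run of carbons? It carries one hydrogen and is bonded to the carbonyl carbon. C1 and C9, between those two, carry one hydrogen each. On the alkyne, C4 bears a hydroxymethyl group, and C8 is the terminal carbon with its one hydrogen.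

What is on the right? One molecule, a bicyclic lactone. C5 and C2 are its bridgeheads, and you can count three bridges of two atoms each between them: the ring oxygen with the carbonyl carbon, C1 with C9, and C4 with C8.

Which bonds are new? C2-C8 forms, and C5-C4 forms. Which are gone? As drawn, no bond breaks. In the pyrone ring, C9-C1 rises to a double bond, C2-C9 drops to a single bond and C1-C5 drops to a single bond. In the alkyne, C8-C4 drops from a triple bond to a double bond.

The energies are electronic, in the gas phase; a reaction energy is the difference between the separate, relaxed molecules of the two sides; one set of geometries, optimised at B3LYP-D3(BJ)/def2-SVP, serves both levels. The reaction energy of this step is -33.9 kcal/mol at B3LYP-D3(BJ)/def2-SVP, -37.6 kcal/mol at ωB97M-V/def2-TZVP, a shift of -3.7 kcal/mol. For this class (389 counted steps), shifts run from -3.2 kcal/mol to -1.2 kcal/mol in eight cases of ten, with a median of -2.1 kcal/mol; this step is among those counted and lies under that span. As to a further step of the class, the estimate of the reaction energy at ωB97M-V/def2-TZVP is the value at B3LYP-D3(BJ)/def2-SVP less 2.1 kcal/mol, give or take 1.1 kcal/mol, as far as that span reaches from the median; such a margin covers the move from one level to the other and says nothing of the error left at the second. For this step the rule yields -33.9 kcal/mol less 2.1 kcal/mol, that is -36.0 kcal/mol; the value computed at ωB97M-V/def2-TZVP is -37.6 kcal/mol; the two values lie 1.6 kcal/mol apart, outside the margin.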